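`C/[N:2]=[C:6](\c1ccncc1)[O:7][C:5](C)=O`

N2-C5 and O7-C5 are the two bonds to deal with in `C/[N:2]=[C:6](\c1ccncc1)[O:7][C:5](C)=O>>C[N:2]([C:6](c1ccncc1)=[O:7])[C:5](C)=O`. As drawn, from left to right, this step is a Mumm rearrangement. The left side is one molecule, an isoimide, `C/[N:2]=[C:6](/[O:7][C:5](C)=O)c1ccncc1`. Its reacting atoms make a chain: the nitrogen N2, which bears a methyl group; the carbon C6, which holds the pyridine ring through the ring carbon opposite the ring nitrogen; the oxygen O7; and the acetyl carbon C5. As drawn on this side, C6-N2 is double and C6-O7 is single. C5 carries a methyl group and its own carbonyl oxygen, and it is bonded to O7, with N2 two atoms away along the chain. The right side is also one molecule, an imide, `C[C:5](=O)[N:2](C)[C:6](=[O:7])c1ccncc1`. N2-C5 forms, a new bond between the nitrogen and the acetyl carbon. O7-C5 breaks, and O7 is then bonded to C6 alone. C6-O7 rises to a double bond, and C6-N2 drops to a single bond. On this side N2 holds three carbons: the methyl carbon, C6 and C5. C6 and C5 are both carbonyl carbons here, with N2 between them. Throughout this class one molecule becomes another; the two reaction energies told here are taken between the reactant and the product, each at its lowest located minimum, as the product side's energy less the reactant side's; geometries, harmonic frequencies and energies are all computed at B3LYP-D3(BJ)/def2-SVP in the gas phase. This step has an electronic reaction energy of -18.7 kcal/mol; with zero-point energy it stands at -17.6 kcal/mol: a correction of +1.1 kcal/mol. The correction is a change in zero-point energy, the energy that every vibration keeps even at absolute zero: no molecule is gained or lost here, so the correction reflects stiffer or softer vibrations, not more or fewer of them. Taking every class together, over 14,077 computed steps in which one molecule becomes another, none larger than 26 non-hydrogen atoms, the correction has a median of 0.0 kcal/mol, and four in five lie between -0.9 kcal/mol and +1.8 kcal/mol; so a step of no known class is estimated by its electronic reaction energy unchanged, with 1.8 kcal/mol as the margin. Counting this class alone, 147 steps give a median correction of +0.9 kcal/mol, four in five between +0.4 kcal/mol and +1.1 kcal/mol; this step's own correction lies at the upper end of that range. The reaction energy with zero-point energy of a further step of this class is estimated by its electronic reaction energy plus 0.9 kcal/mol, the margin being 0.5 kcal/mol, as far as that range reaches from the median; neither margin says how accurate a reaction energy is at this level: each measures the spread of the correction. Here the rule by the count of molecules leaves -18.7 kcal/mol as it stands, and the calculation gives -17.6 kcal/mol: a gap of 1.1 kcal/mol, inside that rule's margin of 1.8 kcal/mol. Worked with the class's median, -18.7 kcal/mol plus 0.9 kcal/mol comes to -17.8 kcal/mol, 0.2 kcal/mol from the computed -17.6 kcal/mol, inside the class's margin of 0.5 kcal/mol; of the two the class's rule lands nearer.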